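Which bonds have to be made and which broken in `Cl[C:6]1=[CH:8][CH:7]=[CH:4]CC1.COC(=O)[C:3]#[C:2]C(F)(F)F>>COC(=O)[C:3]1=[C:2](C(F)(F)F)[C@H:4]2CC[C@:6]1(Cl)[CH:8]=[CH:7]2`? C6-C3 and C4-C2 are new bonds, and none is drawn as breaking. The drawing changes other bonds as well. C3-C2 goes from a triple bond to a double bond, C6-C8 and C7-C4 each drop to a single bond, and C8-C7 rises to a double bond. C6 carries the chlorine, C3 the ester group and C2 the trifluoromethyl group.

The step drawn here, read from left to right, is a Diels-Alder reaction with an alkyne as the dienophile. Turning an acyl group about its bond to the alkyne carbon can give more than one saddle point, and only one of them is given here, so its barrier is not shown to be the lowest; in a check of twelve reactions of ester and ketone alkynes (b3lyp-d3bj with def2-svp, three starts each, one group turned) two or three were found, the next about as high as the lowest on ten.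

A sceptic wants this one saddle point pinned down before quoting anything about it. How high does it stand? In which kind of energy, and above what? Each of these has to be settled before a figure means anything.

The convention comes first: unless something else is named, an energy here is an electronic energy at ωB97M-V/def2-TZVP on geometries from B3LYP-D3(BJ)/def2-SVP in the gas phase and a barrier is counted from the separated molecules. For this saddle point the calculation gives a 12.1 kcal/mol barrier in electronic energy above the separated molecules at ωB97M-V/def2-TZVP//B3LYP-D3(BJ)/def2-SVP in the gas phase. That is bare electronic energy. What does the zero-point term do to it? With that term included, the result is a 13.2 kcal/mol barrier in electronic energy with zero-point energy above the separated molecules at ωB97M-V/def2-TZVP//B3LYP-D3(BJ)/def2-SVP in the gas phase. And in enthalpy? Here the calculation arrives at a 12.8 kcal/mol barrier in enthalpy above the separated molecules at ωB97M-V/def2-TZVP//B3LYP-D3(BJ)/def2-SVP in the gas phase.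

Still missing is the quantity that a rate requires. The free energy of activation is the difference in free energy between the saddle point and the starting state, and transition state theory turns it into a rate constant. Harmonic vibrations yield a 28.5 kcal/mol barrier in free energy (harmonic, 1 atm) above the separated molecules at ωB97M-V/def2-TZVP//B3LYP-D3(BJ)/def2-SVP in the gas phase. What happens when the low modes are handled differently? Grimme's treatment brings a 28.5 kcal/mol barrier in free energy (low modes after Grimme, 1 atm) above the separated molecules at ωB97M-V/def2-TZVP//B3LYP-D3(BJ)/def2-SVP in the gas phase. And the standard state? Harmonic again, the molar standard state brings a 26.6 kcal/mol barrier in free energy (harmonic, 1 M) above the separated molecules at ωB97M-V/def2-TZVP//B3LYP-D3(BJ)/def2-SVP in the gas phase. The Grimme treatment on that same standard state gives a 26.6 kcal/mol barrier in free energy (low modes after Grimme, 1 M) above the separated molecules at ωB97M-V/def2-TZVP//B3LYP-D3(BJ)/def2-SVP in the gas phase.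

Then the zero itself. Must the count start from the separated molecules? The two can also meet in a complex, the minimum at the reactant end of the path. How far apart do the two zeros lie? Counted from the complex of the two partners the barrier in electronic energy at B3LYP-D3(BJ)/def2-SVP in the gas phase is 11.5 kcal/mol higher than counted from the separated molecules. The depth of the complex is no sharp number here: in a double-zeta basis close partners borrow each other's basis functions, and that lowers both the complex and the transition state by a few kcal/mol against the separated molecules.

From that minimum the saddle point stands at a 19.9 kcal/mol barrier in electronic energy above the complex of the two partners at ωB97M-V/def2-TZVP//B3LYP-D3(BJ)/def2-SVP in the gas phase. The same minimum, in free energy with the molar standard state, gives a 22.2 kcal/mol barrier in free energy (harmonic, 1 M) above the complex of the two partners at ωB97M-V/def2-TZVP//B3LYP-D3(BJ)/def2-SVP in the gas phase.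

And where does the step lead? The path has a reaction energy that comes to -47.3 kcal/mol in electronic energy between the minima at the two ends of the path at B3LYP-D3(BJ)/def2-SVP in the gas phase. The step has a reaction energy that comes to -52.2 kcal/mol in electronic energy between the minima at the two ends of the path at ωB97M-V/def2-TZVP//B3LYP-D3(BJ)/def2-SVP in the gas phase.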